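On seeing `C[C:9](C)(/[CH:1]=[CH:5]/c1ccco1)[S:7][C:6]#[N:3]>>C[C:9](C)=[CH:1][C@@H:5](c1ccco1)[N:3]=[C:6]=[S:7]`, the forecaster thought of a shift through a cycle of six atoms.

The step drawn here, read from left to right, is a [3,3]-sigmatropic rearrangement of an allylic cyanate or thiocyanate to an isocyanate or isothiocyanate.

You have nothing in front of you yet except the drawing, so what can you read off it? C9 carries two methyl groups and S7, and it is joined to C1, which is double-bonded to C5. The furan ring sits on C5. On the other side, S7 is bonded to C6, and C6 is triple-bonded to N3. Which bonds have to change? S7-C9 must break and N3-C5 must form. Meanwhile C1-C5 drops to a single bond, N3-C6 drops to a double bond, C9-C1 rises to a double bond and C6-S7 rises to a double bond.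

Now follow the forecaster. It reasoned that the two methyl groups on C9 made S7-C9 a tertiary allylic bond that would break with heterolysis character. It argued that the furan ring at C5 would spread the positive charge on the allyl fragment. It reasoned that the departing thiocyanate fragment would accept charge on sulfur and nitrogen. How high should the climb be? The forecaster judged that the tertiary centre and the furan ring would both stabilize the charge-separated transition state and lower the barrier. What should the saddle point look like? The forecaster pictured a stretched ring with S7-C9 much lengthened and N3-C5 still long. The forecaster assumed that the isothiocyanate would be the more stable isomer and that the new trisubstituted alkene would add to that. It concluded that the step would release energy and that the transition state should therefore be early.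

Keep those expectations in mind as we take the calculation one item at a time. What about the climb? Energies are given in electronic energy at ωB97M-V/def2-TZVP//B3LYP-D3(BJ)/def2-SVP in the gas phase and a barrier is counted from the minimum at the reactant end of the path, unless something else is named. For this step the calculation gives a 22.6 kcal/mol barrier at ωB97M-V/def2-TZVP//B3LYP-D3(BJ)/def2-SVP in the gas phase, in electronic energy, above the minimum at the reactant end of the path. The blind forecast of 23.0 kcal/mol for the barrier in electronic energy above the minimum at the reactant end of the path at ωB97M-V/def2-TZVP//B3LYP-D3(BJ)/def2-SVP in the gas phase proved 0.4 kcal/mol too high, which counts as a hit.

Next, how close have the two ends of the new bond come? In the optimised transition state you find N3-C5 measuring 2.15 Å at the transition state, set against N3-C5 measuring 1.46 Å at the product end of the path. The blind forecast of 2.30 Å for N3-C5 at the transition state proved 0.15 Å too long, which counts as a hit.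

And the bond that breaks? The path opens with S7-C9 measuring 1.93 Å at the reactant end of the path, and the saddle point shows S7-C9 measuring 3.13 Å at the transition state. The forecast of 2.65 Å for S7-C9 proved 0.48 Å too short.

Lengths give you one view of the saddle point, and here is a second. By bond order is meant the Wiberg bond order in the IAO basis, by charge the IAO charge, at B3LYP-D3(BJ)/def2-SVP. At the transition state you read a bond order of 0.29 for N3-C5 at the transition state and a bond order of 0.09 for S7-C9. The other bonds of the ring carry a bond order of 1.58 for C6-S7 and a bond order of 1.62 for C9-C1. Alongside them come a bond order of 2.34 for N3-C6 and a bond order of 1.26 for C1-C5. How far have the two main bonds come? N3-C5 has covered 31% of the way to its product bond order, and S7-C9 has covered 90% of the way to its product bond order. What about the sequence along the path? Along the path S7-C9 changes before N3-C5, and the path has a single stage. For the two bonds as a pair, the calculation reports a synchronicity of 0.51 at the transition state.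

So where on the path does the saddle point lie? The two forming and breaking bonds have made 60% of their change in bond order on average at the transition state. The blind forecast that the transition state would be early does not hold: the saddle point is late.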